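Which bonds must be made and broken in the step `COCOC(=O)[N:6]=[S@:8](C)[CH2:9][CH3:4]>>[CH2:4]=[CH2:9].COCOC(=O)[NH:6][S:8]C`, and what separates its two sides?

As drawn, from left to right, this step is a syn elimination of a sulfilimine over five centres, the nitrogen taking the beta hydrogen, giving an alkene and a sulfenamide.

One bond is made, H4-N6, and two are broken, H4-C4 and C9-S8. C4-C9, drawn single on the left, rises to a double bond on the right. The sulfur-nitrogen bond is drawn double on the left and single on the right. Read along the reactant, N6, S8, C9, C4 and H4 form an unbroken chain of five atoms, and the new bond joins its two ends.

The sulfilimine `[CH3:4][CH2:9][S@@:8](C)=[N:6]C(=O)OCOC` has an ethyl group on S8: C9 is its methylene carbon, bonded to S8, and C4 is its methyl carbon, the beta carbon that bears H4. S8 carries a methyl group as well, and the drawing gives it a defined configuration. N6 has no hydrogen on the left; its acyl substituent is the carbonyl of a carbamate, whose single-bonded oxygen carries a methoxymethyl group.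

Two molecules stand on the right. The alkene `[CH2:4]=[CH2:9]` is ethene, with C4 and C9 as its two methylene ends. In the sulfenamide `COCOC(=O)[NH:6][S:8]C`, N6 bears the former H4, and S8 has two neighbours and no drawn configuration. All three molecules are drawn neutral, with no formal charge on any atom.

The class is one in which one molecule becomes two; both reaction energies are differences between the separate, relaxed molecules of the two sides, product side less reactant side; everything here is at B3LYP-D3(BJ)/def2-SVP in the gas phase, the geometries and harmonic frequencies too; free energies are for ideal gases at 298.15 K, each species at 1 atm; the entropy term of a correction is minus that temperature times the change of entropy, so a loss of entropy gives it a plus sign. A correction of -13.3 kcal/mol leads from this step's reaction energy of -4.6 kcal/mol in electronic energy to -17.9 kcal/mol in free energy. By itself the entropy term is -11.7 kcal/mol: each of the two products has translation and rotation of its own, where the one reactant had a single share; zero-point energy and thermal enthalpy make up the other -1.6 kcal/mol of the correction. Class aside, over 8,900 computed steps in which one molecule becomes two, none larger than 27 non-hydrogen atoms, the corrections have -15.2 kcal/mol as their median, and four in five of them lie from -17.1 kcal/mol to -13.4 kcal/mol; where no class is known, the rule by the count of molecules serves: take 15.2 kcal/mol off the electronic reaction energy and keep a margin of 1.9 kcal/mol. That margin comes from the steps counted, most of which lose a small molecule, and does not hold for every class: many steps that split a molecule take off about 18 kcal/mol. Counting this class alone, 95 steps give a median correction of -13.7 kcal/mol, four in five between -15.0 kcal/mol and -13.3 kcal/mol; this step lies at the upper end of that range. The class's rule gives a further step's reaction energy in free energy as its electronic reaction energy less 13.7 kcal/mol, and its margin is 1.3 kcal/mol, and at least four in five of the counted corrections lie that near the median; neither margin says how accurate a reaction energy is at this level: each measures the spread of the correction. For this step the count of molecules alone leads to -19.8 kcal/mol, the calculation to -17.9 kcal/mol: a gap of 1.9 kcal/mol, inside the count's margin of 1.9 kcal/mol. Worked with the class's median, -4.6 kcal/mol less 13.7 kcal/mol comes to -18.3 kcal/mol, which lies 0.4 kcal/mol from the computed -17.9 kcal/mol, inside the class's margin of 1.3 kcal/mol; the nearer estimate is the class's.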